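On our whiteboard stands an acetamidine whose amino nitrogen carries a methylene group, and that methylene carries a nitroso group. On the other side of the arrow we draw a three-membered ring of two nitrogens and the methylene carbon, joined through oxygen to the imidate carbon.

`[H]/N=[C:2](/C)[NH:6]C[N:9]=[O:4]>>[H]/N=[C:2](/C)[O:4][N:9]1C[NH:6]1`

Two bonds form, N6-N9 and C2-O4, and one bond, N6-C2, breaks.

Bond by bond, the Wiberg order (IAO basis, at B3LYP-D3(BJ)/def2-SVP) at the reactant end of the path, then at the transition state, then at the product end: N6-N9 0.06, 0.84, 0.98; C2-O4 0.00, 0.38, 1.00; N6-C2 1.11, 0.55, 0.00; N9-O4 1.93, 1.12, 0.95.

N6-N9 is the bond that closes the small ring between the amino nitrogen and the nitroso nitrogen, while C2-O4 ties the nitroso oxygen to the amidine carbon; in the calculation, at the transition state N6-N9, which forms, has gone through 85% of its change in bond order, the most among the bonds that form or break, and C2-O4, which forms, through 38%, the least.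

Over the bonds that form or break (N6-N9, C2-O4 and N6-C2), and not over those that only change their order, the synchronicity at the transition state comes to 0.77; at 1 all of them would have gone through the same share of their change in bond order.

Again reactant end, transition state, product end of the path: the labelled atoms' IAO charges, at B3LYP-D3(BJ)/def2-SVP, in e: N6 -0.34, -0.21, -0.33; C2 0.26, 0.34, 0.36; O4 -0.22, -0.49, -0.28; N9 0.06, 0.02, -0.05.

O4 is the terminal oxygen of the nitroso group, with N9 as its one neighbour in the reactant, and N6 is the nitrogen with one hydrogen that sits between the amidine carbon and the methylene group. For these two atoms we find that O4 is more negative at the transition state than at either end of the path: by 0.27 e than at the reactant end, by 0.21 e than at the product end; N6 is more positive at the transition state than at either end of the path: by 0.13 e than at the reactant end, by 0.12 e than at the product end.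

Reactant end of the path, transition state, product end: in that order, the sum of the Wiberg orders of the changing bonds that end at one atom: O4 (C2-O4 and N9-O4): 1.93, 1.50, 1.95, the transition state's the lowest of the three; N6 (N6-N9 and N6-C2): 1.17, 1.39, 0.98, the transition state's the highest of the three.

Lowest at the transition state, by 0.10 or more against both ends, in 95, neither lowest nor highest by that much in 5, highest in 0: that is how the sum of the orders of an atom's changing bonds stands in every 100 labelled atoms, in the steps computed for this set as this one was, that have two or more such bonds and are more negative at the transition state than at either end of the path; O4 is among the 95 with the lowest sum at the transition state.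

The four reacting atoms C2, N6, N9 and O4 make up the ring of the transition state, and for the passage through it the computed path shows a 73.2 kcal/mol barrier in electronic energy above the minimum at the reactant end of the path at ωB97M-V/def2-TZVP//B3LYP-D3(BJ)/def2-SVP in the gas phase.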